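Which groups sit on or next to the reacting atoms of `COC(=O)[C@@:4]12[N:1]=[N:8][C@@H:7]([N:10]=[N:11]1)[C:3](C)=[C:5]2SC>>COC(=O)[c:4]1[n:1][n:8][cH:7][c:3](C)[c:5]1SC.[N:10]#[N:11]`? C4 bears the methyl ester group and C7 bears one hydrogen. C5, bonded to C4, bears the methylthio group, and C3, bonded to C7, bears the methyl group.

The step drawn here, read from left to right, is a retro-Diels-Alder loss of dinitrogen from the bicyclic adduct of an azine and an alkyne.

How is the reactant built? C4 and C7 are its two bridgeheads, and three bridges of two atoms each join them: N1 with N8, N11 with N10, and C5 with C3. Each bridge is drawn with a double bond. C4 is bonded to N1, N11 and C5, and C7 to N8, N10 and C3.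

Which bonds break? Two do: C4-N11 and N10-C7, the single bonds that tie the nitrogen bridge of N11 and N10 to the bridgeheads. N11 and N10 leave as dinitrogen: N11-N10, drawn double in the reactant, is drawn triple in that molecule.

What is new in the product? The two remaining bridges and the bridgeheads make up a pyridazine, one six-membered ring of C4, N1, N8, C7, C3 and C5. C4-N1, C4-C5, C7-N8 and C7-C3, single in the reactant, gain double-bond character, and N8-N1 and C5-C3 lose double-bond character. C4, now bonded to N1, C5 and the ester carbon, and C7, now bonded to N8, C3 and its hydrogen, are ring carbons with three neighbours each.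

Barriers from the reactant at its lowest located minimum, in electronic energy, in the gas phase, on geometries optimised at B3LYP-D3(BJ)/def2-SVP.

This step's barrier reads 1.7 kcal/mol at B3LYP-D3(BJ)/def2-SVP and 2.6 kcal/mol at ωB97M-V/def2-TZVP, a move by +0.9 kcal/mol. The median move among 54 steps of its class computed alike is +0.9 kcal/mol; eight of ten moves range from +0.7 kcal/mol to +1.1 kcal/mol: this step lies inside that span. What carries over to a next step computed alike is the barrier at B3LYP-D3(BJ)/def2-SVP plus the class's median, with an allowance of 0.2 kcal/mol, as an estimate of the barrier at ωB97M-V/def2-TZVP: in eight of ten cases or more a counted step stayed within the allowance. Before anything is added, this step's two barriers stand 0.9 kcal/mol apart; the class's median added gives a sum of 2.6 kcal/mol, 0.0 kcal/mol away: within the allowance. The 54 steps counted include this step.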